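The forecaster thought first of an acyl shift tied to a ring closure. The starting material is `C/[N:3]=[C:7](/N)[C@H:8](C)[C:6](C)=O`, an open chain with an imine nitrogen N3 double-bonded to C7, an amino group on C7, and next to it C8 carrying a methyl group and the acetyl carbon C6. The product is `C[C:6](=O)[C@:7]1(N)[C@@H:8](C)[N:3]1C`, a three-membered ring of N3, C7 and C8 with the acetyl group now on C7. Reading the drawn structures: C7-C6 forms, C8-N3 forms, C8-C6 breaks. Nothing leaves the molecule.

Notes on the reasoning. The forecaster pictured C6 bridging C7 and C8 at the transition state, unevenly. It reasoned that N3 would have to bend toward C8, and that this should cost the conjugation of the amino group with C7 and N3. The forecaster thought the amino group could help by feeding density to C7 during the shift. It also thought the acetyl group should migrate reasonably well. Against that, the forecaster argued that a small ring would be made and a carbon-carbon bond given up for a weak ring bond to nitrogen. From this it expected a costly step with a high barrier. The forecaster concluded that the saddle point should look like the product, with the new ring bond already short and the acetyl carbon still at a bridging distance from C7.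

Now the calculation, geometry before energy. The reacting atoms N3, C7, C8 and C6 form a ring of four atoms at the saddle point, and the calculation gives lengths of 1.62 Å for C7-C6 and 2.14 Å for C8-N3 and 1.58 Å for C8-C6 at the transition state. For reference, the finished ring has C7-C6 measuring 1.52 Å at the product end of the path and C8-N3 measuring 1.44 Å, and the open chain has C8-C6 measuring 1.54 Å at the reactant end of the path. A word on terms: by bond order is meant the Wiberg bond order in the IAO basis, by charge the IAO charge, at B3LYP-D3(BJ)/def2-SVP. The calculation finds C7-C6 with a bond order of 0.74 at the transition state and C8-C6 with a bond order of 0.83, which is the bridging acetyl carbon in numbers. On the two new bonds, the bond order of C8-N3 at the transition state, 0.39, is smaller than that of C7-C6, 0.74. As shares of the way, C7-C6 has made 77% of its change in bond order at the transition state, C8-N3 has made 37% of its change in bond order, and C8-C6 has made 13% of its change in bond order. Averaged, the three forming and breaking bonds have made 42% of their change in bond order on average. On the sequence, along the path C8-N3 lags behind C7-C6, and along the path C8-C6 lags behind C8-N3. Along the path the bonds change in one stage. The saddle point has a single imaginary frequency of 522i cm-1, and of the stretching of the three forming and breaking bonds in the imaginary mode, C8-N3 makes up 75%.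

Convention for energies: unless something else is named, an energy here is an electronic energy at ωB97M-V/def2-TZVP on geometries from B3LYP-D3(BJ)/def2-SVP in the gas phase, and a barrier is counted from the minimum at the reactant end of the path. The calculation gives an 89.5 kcal/mol barrier in electronic energy above the minimum at the reactant end of the path at ωB97M-V/def2-TZVP//B3LYP-D3(BJ)/def2-SVP in the gas phase. The other two functionals, for my own check: on this one geometry the barrier in electronic energy above the minimum at the reactant end of the path in the gas phase comes to 91.6 kcal/mol at B3LYP-D3(BJ)/def2-SVP, 89.1 kcal/mol at M06-2X/def2-TZVP and 89.5 kcal/mol at ωB97M-V/def2-TZVP. End to end, the calculation gives a reaction energy of 18.6 kcal/mol in electronic energy between the minima at the two ends of the path at ωB97M-V/def2-TZVP//B3LYP-D3(BJ)/def2-SVP in the gas phase.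

Item by item, then. On the barrier: the blind forecast of 52.0 kcal/mol for the barrier in electronic energy above the minimum at the reactant end of the path at ωB97M-V/def2-TZVP//B3LYP-D3(BJ)/def2-SVP in the gas phase came out 37.5 kcal/mol too low. On the acetyl carbon's new bond: the blind forecast of 2.05 Å for C7-C6 at the transition state came out 0.43 Å too long. On the ring bond to nitrogen: the forecast of 1.75 Å for C8-N3 came out 0.39 Å too short. On where the saddle point lies along the path: the blind forecast that the transition state would be late does not hold: the saddle point is central.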